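Start with the drawing, and look for the groups that sit on or next to the reacting atoms: `[BH3-:1][NH3+:5].C[C:2](C)=[N:9]c1ccncc1>>[BH2:1][NH2:5].C[CH:2](C)[NH:9]c1ccncc1`. The step drawn here, read from left to right, is a transfer of two hydrogens from an amine borane to an imine. You have two molecules on the left. In the amine borane, B1 carries a formal negative charge and three hydrogens, H1 among them, while N5 carries a formal positive charge and three hydrogens, H5 among them. In the imine, C2 bears two methyl groups and shares a double bond with N9, and N9 bears a pyridine ring, attached through the ring carbon opposite the ring nitrogen. Which bonds must change? H1 leaves B1 for C2, so B1-H1 breaks and H1-C2 forms. H5 leaves N5 for N9, so H5-N5 breaks and H5-N9 forms. What is new on the right? C2-N9 drops to a single bond, with the former H1 now on C2 and the former H5 now on N9. The boron-nitrogen product is neutral, and B1 and N5 each bear two hydrogens. Both barriers are electronic energies in the gas phase, counted from the separated molecules, on geometries from B3LYP-D3(BJ)/def2-SVP. From B3LYP/def2-SVP to B3LYP-D3(BJ)/def2-SVP this step's barrier goes from 13.5 kcal/mol to 6.1 kcal/mol: by -7.4 kcal/mol. Eight of ten of the 73 steps of its class computed alike show a move between -8.2 kcal/mol and -6.1 kcal/mol, with a median of -7.4 kcal/mol: this step lies inside that span. What carries over to a next step computed alike is the barrier at B3LYP/def2-SVP plus the class's median, with an allowance of 1.3 kcal/mol, as an estimate of the barrier at B3LYP-D3(BJ)/def2-SVP: the sum lay that near in eight of ten or more of the steps counted. This step's own barriers, 13.5 kcal/mol at B3LYP/def2-SVP and 6.1 kcal/mol at B3LYP-D3(BJ)/def2-SVP, differ by 7.4 kcal/mol; adding the median gives 6.1 kcal/mol and leaves 0.0 kcal/mol: within the allowance. This step is one of the 73 steps counted. On the same geometries the more reliable ωB97M-V/def2-TZVP gives this step a barrier of 14.5 kcal/mol.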